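`[H]/[N:9]=[CH:3]/O/[CH:1]=[C:5](/C)N.[H][H]`

Six reacting atoms make up the ring at the saddle point of this step: C5, Ha, Hb, N9, C3 and C1. Which bonds change along that ring?

The reactants are `[H]/[N:9]=[CH:3]/O/[CH:1]=[C:5](/C)N` and `[H][H]`, and the product is `C[CH:5](N)[CH:1]1O[CH:3]1[NH2:9]`. The Ha-Hb bond breaks. C5-Ha forms at one end of the drawn carbon-carbon double bond, and N9-Hb forms at the nitrogen of the drawn carbon-nitrogen double bond. C1-C3 is a new bond, and it closes a ring of three atoms with the oxygen that already joins C1 to C3. C1-C5 drops to a single bond, and C3-N9 drops to a single bond. Three bonds form and one breaks.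

At which level were the structures found? The saddle point and the minima on both sides were optimised at B3LYP-D3(BJ)/def2-SVP in the gas phase, and each further level is a single point on those geometries.

How high is the barrier at the level of the optimisation? From here on, energies are given in electronic energy at B3LYP-D3(BJ)/def2-SVP in the gas phase, unless something else is named, and a barrier is counted from the separated molecules. The step faces a barrier of 46.4 kcal/mol in electronic energy above the separated molecules at B3LYP-D3(BJ)/def2-SVP in the gas phase.

What do the two single-point levels give for this saddle point? The first of them gives a barrier of 51.3 kcal/mol in electronic energy above the separated molecules at M06-2X/def2-TZVP//B3LYP-D3(BJ)/def2-SVP in the gas phase. The second gives a barrier of 50.9 kcal/mol in electronic energy above the separated molecules at ωB97M-V/def2-TZVP//B3LYP-D3(BJ)/def2-SVP in the gas phase.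

How far does each of these stand from the level of the optimisation? Taking the levels in the same order, going from B3LYP-D3(BJ)/def2-SVP to M06-2X/def2-TZVP//B3LYP-D3(BJ)/def2-SVP, in electronic energy in the gas phase, raises the barrier, counted from the separated molecules, by 4.9 kcal/mol. For the remaining level, going from B3LYP-D3(BJ)/def2-SVP to ωB97M-V/def2-TZVP//B3LYP-D3(BJ)/def2-SVP, in electronic energy in the gas phase, raises the barrier, counted from the separated molecules, by 4.5 kcal/mol.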